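Start with what can be read off the drawing. There is one starting molecule, `Cl[C:1][CH2:8]c1cccnc1`: a pyridine ring carrying the methylene carbon C8, which is joined to C1, a carbene carbon that holds a chlorine atom and no hydrogen. C8 carries two hydrogens, and H8 is the one that moves. As drawn, H8-C1 forms, H8-C8 breaks, and C8-C1 rises to a double bond. The pyridine ring is drawn alike on both sides.

That one shift can end in either of two products. The E-alkene path leads to `Cl/C=C/c1cccnc1`, and the Z-alkene path leads to `Cl/C=C\c1cccnc1`. The bonds drawn in the two products are the same, and the paths go by different names. In the E-alkene the chlorine atom and the pyridine ring lie on opposite sides of the new double bond, and in the Z-alkene they lie on the same side.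

The drawing ends there. It shows neither the place of the moving hydrogen at a saddle point nor the height of a barrier. So what has to be known? Where does H8 stand on each path at its transition state? What energy does each path need to reach that point? And if the energies part, where in the two structures can a difference be found?

Distances and charges come into this, and they need a definition: bond orders are Wiberg bond orders in the IAO basis and charges are IAO charges, at B3LYP-D3(BJ)/def2-SVP.

Take the E-alkene path. What has to be known at its saddle point is the distance from H8 to each of the two carbons: H8-C1 at the E-alkene transition state, 1.34 Å, is longer than H8-C8, 1.29 Å. The same question goes to the Z-alkene path: H8-C1 at the Z-alkene transition state, 1.36 Å, is longer than H8-C8, 1.29 Å. Where on the path does each saddle point lie? In the calculation, the transition state is central in both paths.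

The next thing to pin down is energy, and its terms come before any figure: the level is ωB97M-V/def2-TZVP//B3LYP-D3(BJ)/def2-SVP in the gas phase and the energies are given in electronic energy, unless something else is named; a barrier is counted from the reactant at its lowest located minimum. Both paths leave the same reactant. What, then, is the height of each barrier, and what gap lies between them? With both saddle points located, going from the Z-alkene path to the E-alkene path lowers the barrier in electronic energy above the reactant at its lowest located minimum at ωB97M-V/def2-TZVP//B3LYP-D3(BJ)/def2-SVP in the gas phase by 2.9 kcal/mol, from 10.9 kcal/mol to 8.0 kcal/mol. On these barriers, the E-alkene path is favoured over the Z-alkene path, of the paths computed.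

A gap between two barriers calls for a look at the two transition states, one question at a time. Begin with the reacting core of H8, C1 and C8. Here the two paths are about the same in the H8-C1 distance, the H8-C8 distance, the charge on H8 and the charge on C1, all at the transition state. The charge on C8, the carbon that H8 departs from, is still open. The optimised structures have C8 with a charge of -0.13 e at the E-alkene transition state, beside C8 with a charge of -0.15 e at the Z-alkene transition state.

What about the two ends of the paths? For the two alkenes, the reaction energy in electronic energy between the separate, relaxed molecules of the two sides at ωB97M-V/def2-TZVP//B3LYP-D3(BJ)/def2-SVP in the gas phase on the Z-alkene path, -59.7 kcal/mol, and that on the E-alkene path, -60.1 kcal/mol, are about the same.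

One comparison remains for a sceptic. The barrier in electronic energy above the reactant at its lowest located minimum at B3LYP-D3(BJ)/def2-SVP in the gas phase on the E-alkene path, 8.6 kcal/mol, is lower than that on the Z-alkene path, 10.5 kcal/mol.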